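Look at the groups around the reacting atoms in this step: `N/N=[C:3](/N)[CH:2](O)[C-:1]=[NH2+:4]>>N/N=[C:3](N)\[C:1]([NH2:4])=[CH:2]\O`. The class of this step gathers steps that start from one molecule, drawn from a public data set and recomputed at one level, in each of which, as here, a carbon-carbon bond forms, a carbon-carbon bond breaks, a carbon-carbon single bond becomes a double bond and a carbon-nitrogen double bond becomes a single bond. In the steps of one class the same bonds change and the same ones share an atom; the members have at most 9 non-hydrogen atoms.

What do you see on C3? It is the carbon of a carbon-nitrogen double bond, the doubly bonded nitrogen carries an amino group, and C3 also bears an amino group of its own. Next to it stands C2, which bears a hydroxyl group and one hydrogen and links C3 to C1. And what about C1? You find a formal negative charge on it, and its neighbours are C2 and N4. N4 is joined to C1 by a double bond, and it carries two hydrogens and a formal positive charge.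

Which bonds change? The C3-C1 bond forms and the C3-C2 bond breaks. The C1-N4 bond drops to a single bond, and the C1-C2 bond rises to a double bond. What do the reacting atoms form at the saddle point? C1, C2 and C3 form a three-membered ring there, and N4 lies outside it. What is new in the product? C1 bears C3 and an amino group at N4, C2 bears its hydroxyl group on the new double bond, and both formal charges are gone.

In this class one molecule passes through the saddle point; level, geometries and harmonic frequencies: B3LYP-D3(BJ)/def2-SVP, gas phase; both barriers count from the minimum at the reactant end of the path. Vibrations keep half a quantum each even at absolute zero: the zero-point energy; its change on the way to the saddle point goes into the barrier. For this step the calculation gives 23.9 kcal/mol in electronic energy and 22.3 kcal/mol with zero-point energy: its correction is -1.6 kcal/mol. 114 of this class's steps give a median correction of -1.7 kcal/mol; their middle four fifths span -2.2 kcal/mol to -1.3 kcal/mol; the step told here lies inside that range. An estimate for a further step of the class: its electronic barrier with 1.7 kcal/mol taken off, give or take 0.5 kcal/mol; at least four counted steps in five bear that out. Checked on this step itself: 22.2 kcal/mol from the rule, 22.3 kcal/mol from the calculation, a distance of 0.1 kcal/mol, inside the margin.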